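Take a look at the drawing with me, you will see a lot in it. Here is the step: `CC(=O)[N-:9]/[N+:6](C)=[N:4]/C.c1coc([C:3]#[CH:2])c1>>CC(=O)[N:9]1[N:6](C)[N:4](C)[C:3](c2ccco2)=[CH:2]1`. Start with `C/[N:4]=[N+:6](\C)[N-:9]C(C)=O`. You see a chain of three nitrogens. N9 at one end carries the acetyl group and the formal negative charge. N6 in the middle carries a methyl group and the formal positive charge. N4 at the other end carries a methyl group as well, and a double bond joins it to N6. Now turn to `[CH:2]#[C:3]c1ccco1`. Its triple bond runs between C3 and C2. C3 sits directly on the furan ring, at the ring carbon next to the oxygen, and C2 carries a hydrogen. As drawn, from left to right, this step is a 1,3-dipolar cycloaddition of an azimine to an alkyne.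

What has to happen? N9 and N4 are the two ends of the chain, and C3 and C2 are the two ends of the triple bond, so each end of the chain meets one alkyne carbon. Two bonds form, N4-C3 and N9-C2. As drawn, N4-N6 drops to a single bond, and C3-C2 goes from a triple to a double bond. The product is `CC(=O)N1C=C(c2ccco2)N(C)N1C`. You can count a five-membered ring in it, built from three nitrogens and two carbons, with the furan ring on one of the carbons and the acetyl group on one of the nitrogens.

Now you need two conventions for the numbers. Charges are IAO charges and bond orders are Wiberg bond orders in the IAO basis. Unless something else is named, an energy here is an electronic energy at B3LYP-D3(BJ)/def2-SVP in the gas phase, and a barrier is counted from the complex of the two partners.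

Look at the two pairs of atoms, N4 with C3 and N9 with C2. 1% into the stretch of the path in which the bonds change, the electronic energy at B3LYP-D3(BJ)/def2-SVP in the gas phase stands at 8.6 kcal/mol above the complex of the two partners; N4-C3 is 2.77 Å long (bond order 0.04), N9-C2 is 2.49 Å long (0.08).

How high does the path go? The calculation finds a barrier of 15.7 kcal/mol in electronic energy above the complex of the two partners at B3LYP-D3(BJ)/def2-SVP in the gas phase. Beside it stands a barrier of 20.3 kcal/mol in electronic energy above the complex of the two partners at ωB97M-V/def2-TZVP//B3LYP-D3(BJ)/def2-SVP in the gas phase.

And where on the path does the transition state lie? The transition state comes at 41% of the stretch of the path in which the bonds change, and judged by how far the bond changes have come, the transition state is early. Along the path the bonds change in one stage.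

Go on along the path, and keep your eye on N4-C3 and N9-C2. 51% into the stretch of the path in which the bonds change, the electronic energy at B3LYP-D3(BJ)/def2-SVP in the gas phase stands at 14.1 kcal/mol above the complex of the two partners; N4-C3 is 2.25 Å long (bond order 0.34), N9-C2 is 1.86 Å long (0.56).

Note that at 51% of that stretch the path is not yet at its end: the energy there lies 69.6 kcal/mol above the minimum at the product end of the path. The step as a whole has a reaction energy in electronic energy between the minima at the two ends of the path at B3LYP-D3(BJ)/def2-SVP in the gas phase that comes to -55.5 kcal/mol.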